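`CC(C)(C)[S@@:3](=[O:8])[S:2][CH2:9]c1c(F)c(F)c(F)c(F)c1F>>CC(C)(C)[S:3][OH:8].Fc1c(F)c(F)c([CH:9]=[S:2])c(F)c1F`

`CCC[CH2:9][S:2][S@:3](C(C)(C)C)=[O:8]>>CCC[CH:9]=[S:2].CC(C)(C)[S:3][OH:8]`

The two reactions drawn here belong to one class: read from left to right, each is a syn elimination of a thiosulfinate over five centres, giving a thiocarbonyl compound and a sulfenic acid.

One group changes between the two structures: on C9, the pentafluorophenyl member carries a benzene ring with fluorine at all five open positions, and the propyl member carries a straight three-carbon chain. Everything else in the starting molecule is common to both. Each is a thiosulfinate with a tert-butyl group on S3, O8 double-bonded to S3, and S3 joined to S2. S2 is joined in turn to C9, a methylene carbon with two hydrogens, one of which is H9. One molecule goes in, two come out, and no reagent is involved.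

In both members, H9 passes across to the oxygen: the H9-O8 bond forms, and the H9-C9 and S2-S3 bonds break. C9-S2 rises to a double bond, and S3-O8 drops to a single bond. The five atoms H9, O8, S3, S2 and C9 make up the ring of the transition state. The changed group stands directly on one of these reacting atoms, the carbon whose bond to H9 breaks.

The piece holding S3 comes away as the sulfenic acid, the same molecule from both members, with the tert-butyl group on sulfur and H9 now on oxygen. The other product is a thioaldehyde, in which C9 keeps its remaining hydrogen and the changed group.

The zero of both barriers is the reactant at its lowest located minimum; the barriers are told at B3LYP-D3(BJ)/def2-SVP, in the gas phase, all of them; one set of geometries, from B3LYP-D3(BJ)/def2-SVP, serves both kinds of energy, and the harmonic frequencies come from there too; gaps of 1.0 kcal/mol or less are left uncalled; to get the zero-point-corrected energy, the harmonic vibrations' zero-point energy is added to the electronic energy.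

The pentafluorophenyl member comes to a barrier of 14.9 kcal/mol in electronic energy, the propyl member to one of 17.2 kcal/mol: the pentafluorophenyl member has the lower one, by 2.3 kcal/mol.

In the zero-point-corrected energy the calculation gives 11.6 kcal/mol for the pentafluorophenyl member and 13.7 kcal/mol for the propyl member, a gap of 2.1 kcal/mol with the pentafluorophenyl member as the lower.

The pentafluorophenyl member's barrier moves by -3.3 kcal/mol from electronic energy to the zero-point-corrected energy, the propyl member's by -3.5 kcal/mol; taken as the propyl member's barrier less the pentafluorophenyl member's, the gap is +2.3 kcal/mol in electronic energy and +2.1 kcal/mol in the zero-point-corrected energy, a move of 0.2 kcal/mol.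

For the 64 pairs counted in this class, which 51 reactions make up, barriers move by 3.5 kcal/mol in the median, gaps by 0.1 kcal/mol, each taken without its sign; in eight of ten pairs the gap moves by 0.2 kcal/mol at most; among the 32 pairs with a called gap in electronic energy the order is the same in the zero-point-corrected energy for 30, the other way round for none and too close to call for 2; the count holds this pair too.

As for a further pair of this class, the gap in electronic energy stands for the gap in the zero-point-corrected energy, give or take 0.2 kcal/mol in eight cases of ten; a single barrier is another matter: its median move, 3.5 kcal/mol, is at least twice the gap's, 0.1 kcal/mol; none of these numbers says how accurate the harmonic treatment is.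

The gap of this pair moves by 0.2 kcal/mol, which lies within the 0.2 kcal/mol of eight in ten; the pentafluorophenyl member has the lower barrier in electronic energy and in the zero-point-corrected energy alike: the order holds.

How often such an estimate holds was counted on some computed cases of the class; for further cases it may hold less often.

A basis as small as def2-SVP describes oxidised sulfur poorly. The electronic barriers are better taken from ωB97M-V/def2-TZVP, which on the same geometries gives 24.0 kcal/mol for the pentafluorophenyl member and 27.8 kcal/mol for the propyl member.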